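`C/[N:3]=[C:8](\c1ccc(-c2ccoc2)cc1)[N:5]=[N+:1]=[N-:4]`

One bond has to be made here, N3-N4, and none has to be broken outright: N3, the imine nitrogen, closes onto N4, the terminal nitrogen of the azide group, and in the same step N3-C8 and N5-N1 drop to single bonds while C8-N5 rises to a double bond. The starting material is `C/N=C(/N=[N+]=[N-])c1ccc(-c2ccoc2)cc1`, and with the atoms labelled it reads `C/[N:3]=[C:8](\c1ccc(-c2ccoc2)cc1)[N:5]=[N+:1]=[N-:4]`.

Take the groups atom by atom, as you would when reading the structure off a bottle label. C8 is the hub of the molecule: it is double-bonded to N3, single-bonded to N5, and carries the aryl ring as its third substituent. N3 holds the methyl group. N5 links C8 to the azide chain, which runs on through N1 to N4. As drawn, N1 carries a formal positive charge and N4 a formal negative charge. The benzene ring on C8 is para-substituted: opposite C8 it bears a furan ring, joined through a carbon that has no bond to the ring oxygen. Neither of these two rings holds an atom of the bonds named above.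

The reaction is an isomerisation, so the product has the same atoms as the starting material, and the open chain becomes a ring. That product is `Cn1nnnc1-c1ccc(-c2ccoc2)cc1`, labelled `C[n:3]1[c:8](-c2ccc(-c3ccoc3)cc2)[n:5][n:1][n:4]1`, a tetrazole: a five-membered ring of one carbon and four nitrogens. Around the ring the atoms run N3, C8, N5, N1, N4 and back to N3. The methyl group stays on N3, now a ring nitrogen. The aryl group stays on C8, now the one ring carbon, with the furan ring still para to it on the benzene ring. N5, N1 and N4 are ring nitrogens with no substituent, and the drawing of the product carries no formal charges.

This reaction's class has a card, which rests on 32 reactions of our own computing; each is, as drawn, an azide-tetrazole ring closure, and has a path that joins its two ends; all of them start from an N-methylbenzimidoyl azide with a group in the para position. Energies are electronic energies at ωB97M-V/def2-TZVP//B3LYP-D3(BJ)/def2-SVP in the gas phase; a barrier counts from the minimum at the reactant end of the path. The card's median barrier is 13.8 kcal/mol, and eight of ten of its barriers lie between 13.7 kcal/mol and 13.9 kcal/mol. Tried on its own members, each left out in turn, the median of the others misses the calculated barrier by 0.1 kcal/mol on the mean; 100% of these estimates lie within two kcal/mol. Left out in its turn, this reaction is given 13.8 kcal/mol. Its calculated barrier is 13.8 kcal/mol. That lies at the lower edge of the span of the card's middle eight tenths. The estimate came out exactly right, to the tenth; the card's mean error is 0.1 kcal/mol. At the saddle point, N3-N4: between 2.19 Å and 2.20 Å in eight of ten of the card's reactions, 2.20 Å by the card's estimate, 2.20 Å in the calculation. By how far its bonds have changed, this is an early transition state.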